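Let us write the reaction across the board and look at it together: `C(=O)(OCCn1cc(nn1)C(NC[C:3]#[CH:5])=O)C.C(c1ccc(cc1)F)[N:8]=[N+:1]=[N-:9]>>C(=O)(OCCn1nnc(C(=O)NC[c:3]2[cH:5][n:9][n:1][n:8]2Cc2ccc(F)cc2)c1)C`.

The forecaster reasoned that C5-N9 and C3-N8 should form in one step, through a single cyclic transition state. The forecaster was given the structures, the bonds that change, the method and what was asked, and no number. It expected the azide to bend substantially at N1 and the alkyne to bend at C3 and C5. The forecaster judged that this bending, and no polar driving force, would be the main source of the barrier.

We stay with the barrier for a moment. The forecaster reasoned that neither partner should be strongly activated. It thought the methylene group with its amide nitrogen would withdraw electrons only mildly by induction. The forecaster judged the amide and the existing triazole too remote to conjugate with the triple bond. It assumed that the benzyl group would act much like a simple alkyl group, and that the fluorine would have little influence at that distance. The forecaster expected a barrier typical of simple azide and alkyne pairs. It reasoned that some contact between the partners might be lost at the transition state, and that this would raise the barrier slightly. It also reasoned that the orientation would add a small cost by setting the substituted alkyne carbon next to the substituted azide nitrogen.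

Then we come to the two forming bonds. The forecaster expected the unhindered terminal carbon C5 to come close to the terminal nitrogen N9. It reasoned that the substituents on C3 and N8 would repel each other and should keep those two atoms further apart.

Now we turn to the calculation. Read left to right, the step is a cycloaddition of an azide to a terminal alkyne that gives the 1,5-triazole. Both energies and geometries rest on a neural network potential named OrbMol v2. The potential approximates ωB97M-V/def2-TZVPD. Energies and geometries both carry a correction from a small network trained on like steps at the potential's target DFT level. The scale is gas-phase electronic energy, from the two partners' complex.

How high is the step? On the board we write a barrier of 23.7 kcal/mol. The blind forecast of 23.0 kcal/mol for the barrier proved 0.7 kcal/mol too low. Beside it we write an energy of reaction of -69.4 kcal/mol, from the first minimum to the last. Just one starting conformer and arrangement of the partners was followed.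

We move on to the bonds. The charges and the Wiberg bond orders come from GFN2-xTB. At the saddle point the new bonds stand with C5-N9 with a bond order of 0.30 in the transition structure and C3-N8 with a bond order of 0.25. The alkyne unit in that picture shows C5-C3 with a bond order of 2.57. The azide unit shows N8-N1 with a bond order of 1.46 and N1-N9 with a bond order of 2.08.

For scale we note the product picture, with a C5-N9 separation of 1.36 Å at the path's product end and a C3-N8 distance of 1.35 Å at the end of the path. Back on the saddle point, the terminal side shows C5-N9 of length 2.11 Å at the transition state. The guess of 2.05 Å for C5-N9 came out 0.06 Å too short. On the substituted side we find C3-N8 measuring 2.14 Å in the transition state. The forecast of 2.25 Å for C3-N8 was 0.11 Å too long.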